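`[H]/N=[C:3](\[O:9][CH:1]=O)[CH:4]=[O:2]`

A: Start with the bonds. C1-H4 forms. C4-H4 breaks, O9-C1 breaks, and C3-C4 breaks. The whole step is `[H]/N=[C:3](\[O:9][CH:1]=O)[CH:4]=[O:2]>>[O+:2]#[C-:4].O=[CH2:1].N=[C:3]=[O:9]`.

B: One molecule in, three out. Which atoms carry what in `[H]/N=[C:3](\[O:9][CH:1]=O)[CH:4]=[O:2]`?

A: C3 is the imine carbon. It holds the oxygen O9, which leads on to the formyl carbon C1, and it holds the aldehyde carbon C4, which bears H4 and O2. H4 leaves C4 and arrives at C1, giving `C=O`. C4 and O2 remain as `[C-]#[O+]`. C3 and O9 stay with the nitrogen as `N=C=O`.

B: And the two bonds that only change their order?

A: As drawn, C4-O2 goes from a double to a triple bond, and C3-O9 rises to a double bond.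

B: What does the arrangement of the reacting atoms look like at the saddle point?

A: Five of the six named atoms form a ring there: C1, H4, C4, C3 and O9. O2 stands outside it, attached to C4.

B: Three bonds to break and one to make in a single pass. How high is the barrier, and how far does the number depend on the level at which the energy is evaluated?

A: The convention comes before any energy: what follows is electronic energy at B3LYP-D3(BJ)/def2-SVP in the gas phase wherever nothing else is named, with each barrier counted from the minimum at the reactant end of the path. The geometries of the saddle point and of the minima on both sides were optimised at that level, and the other levels are single points on them.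

B: Then begin with the geometry's own level.

A: There the step has a barrier in electronic energy above the minimum at the reactant end of the path at B3LYP-D3(BJ)/def2-SVP in the gas phase that comes to 51.9 kcal/mol. The two ends of the path are separated by a reaction energy in electronic energy between the minima at the two ends of the path at B3LYP-D3(BJ)/def2-SVP in the gas phase that comes to 4.6 kcal/mol.

B: Next, the same level with the dispersion term left out?

A: For that one the computed result is a barrier in electronic energy above the minimum at the reactant end of the path at B3LYP/def2-SVP//B3LYP-D3(BJ)/def2-SVP in the gas phase that comes to 51.9 kcal/mol. Set against the starting level, in electronic energy in the gas phase, the change from B3LYP-D3(BJ)/def2-SVP to B3LYP/def2-SVP//B3LYP-D3(BJ)/def2-SVP moves the barrier, counted from the minimum at the reactant end of the path, by 0.0 kcal/mol, which counts as about the same. Its value for the step as a whole is a reaction energy in electronic energy between the minima at the two ends of the path at B3LYP/def2-SVP//B3LYP-D3(BJ)/def2-SVP in the gas phase that comes to 3.5 kcal/mol.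

B: Now the two levels with the other basis set. What do they give?

A: One of them yields a barrier in electronic energy above the minimum at the reactant end of the path at M06-2X/def2-TZVP//B3LYP-D3(BJ)/def2-SVP in the gas phase that comes to 59.2 kcal/mol. As for the shift, in electronic energy in the gas phase, the change from B3LYP-D3(BJ)/def2-SVP to M06-2X/def2-TZVP//B3LYP-D3(BJ)/def2-SVP raises the barrier, counted from the minimum at the reactant end of the path, by 7.3 kcal/mol. Between the end points it finds a reaction energy in electronic energy between the minima at the two ends of the path at M06-2X/def2-TZVP//B3LYP-D3(BJ)/def2-SVP in the gas phase that comes to -0.4 kcal/mol.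

B: And the remaining one?

A: The single points there lead to a barrier in electronic energy above the minimum at the reactant end of the path at ωB97M-V/def2-TZVP//B3LYP-D3(BJ)/def2-SVP in the gas phase that comes to 57.0 kcal/mol, along with a reaction energy in electronic energy between the minima at the two ends of the path at ωB97M-V/def2-TZVP//B3LYP-D3(BJ)/def2-SVP in the gas phase that comes to -1.5 kcal/mol. Against the geometry's own level, in electronic energy in the gas phase, the change from B3LYP-D3(BJ)/def2-SVP to ωB97M-V/def2-TZVP//B3LYP-D3(BJ)/def2-SVP raises the barrier, counted from the minimum at the reactant end of the path, by 5.1 kcal/mol.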